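Start with what sits around the reacting carbons. The diene `[CH2:8]=[CH:5][C:3](=[CH2:6])F` carries its fluorine on C3, an inner carbon, while both ends, C6 and C8, are plain methylene groups. In the quinone `O=C1[CH:9]=[CH:2]C(=O)C(Cl)=C1` the carbons C2 and C9 each bear one hydrogen and each stand next to a carbonyl group. The chlorine is on the other ring alkene, away from the reacting atoms. Two bonds form, C8-C2 and C6-C9, and the product `O=C1C=C(Cl)C(=O)[C@@H]2CC=C(F)C[C@H]12` has a new ring of six carbons fused to the old one. The reacting atoms form a ring of six atoms at the transition state, in the exo shape.

The forecaster reasoned that two carbonyl groups and the chlorine should make the quinone a strong acceptor. It thought that the fluorine would leave the diene a reasonable donor. The forecaster judged that the exo shape should cost something extra. For the reaction energy, the forecaster reasoned that trading two pi bonds for two sigma bonds should release a typical amount for this kind of ring closure. It thought that the lost conjugation of one quinone alkene would take something away.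

A convention is needed now: barriers are counted from the separated molecules; unless something else is named they are given in electronic energy, in the gas phase, at ωB97M-V/def2-TZVP//B3LYP-D3(BJ)/def2-SVP. The saddle point then stands at a barrier in electronic energy above the separated molecules at ωB97M-V/def2-TZVP//B3LYP-D3(BJ)/def2-SVP in the gas phase that comes to 17.1 kcal/mol. On the height of the climb, the blind forecast of 17.0 kcal/mol for the barrier in electronic energy above the separated molecules at ωB97M-V/def2-TZVP//B3LYP-D3(BJ)/def2-SVP in the gas phase came out 0.1 kcal/mol too low, which counts as a hit. The blind forecast of -33.0 kcal/mol for the reaction energy in electronic energy between the separate, relaxed molecules of the two sides at ωB97M-V/def2-TZVP//B3LYP-D3(BJ)/def2-SVP in the gas phase came out 12.0 kcal/mol too high.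

The same saddle point can be quoted in other kinds of energy. With vibrations included, going from electronic energy to electronic energy with zero-point energy at B3LYP-D3(BJ)/def2-SVP in the gas phase raises the barrier, counted from the separated molecules, by 1.4 kcal/mol. Next, going from electronic energy to enthalpy at B3LYP-D3(BJ)/def2-SVP in the gas phase moves the barrier, counted from the separated molecules, by 0.8 kcal/mol, which counts as about the same. The free energy of activation is the gap in free energy between the transition state and its starting point, the quantity that enters a rate expression. In that kind the calculation arrives at a barrier in free energy (harmonic, 1 atm) above the separated molecules at ωB97M-V/def2-TZVP//B3LYP-D3(BJ)/def2-SVP in the gas phase that comes to 31.8 kcal/mol. Treating the soft vibrations differently leads to a barrier in free energy (low modes after Grimme, 1 atm) above the separated molecules at ωB97M-V/def2-TZVP//B3LYP-D3(BJ)/def2-SVP in the gas phase that comes to 32.4 kcal/mol. A change of standard state for that last treatment leaves a barrier in free energy (low modes after Grimme, 1 M) above the separated molecules at ωB97M-V/def2-TZVP//B3LYP-D3(BJ)/def2-SVP in the gas phase that comes to 30.5 kcal/mol.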